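What was there to see before any calculation? There was the drawing of the step, `F[C:2]([CH:3]=[CH2:4])=[CH2:7].c1cncc(C[CH:1]=[O:5])c1>>F[C:2]1=[CH:3][CH2:4][C@H:1](Cc2cccnc2)[O:5][CH2:7]1`, with the bonds that change, the level and the medium, and nothing else: no energy, no length, no bond order. The step drawn here, read from left to right, is a hetero-Diels-Alder reaction of a diene with a heterodienophile. Here partner A is `[CH2:4]=[CH:3][C:2](=[CH2:7])F`, which bears C2, C3, C4 and C7, and partner B is `[O:5]=[CH:1]Cc1cccnc1`, which bears C1 and O5. In the drawing C4 joins C1 and C7 joins O5, so the product carries a six-membered ring. C3-C2 rises to a double bond, while C4-C3, C2-C7 and C1-O5 each drop to a single bond.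

What can be reasoned from that alone? The forecaster reasoned that the aldehyde would be a poor dienophile without any acid catalyst. It thought the fluorine would make the diene a somewhat better donor, and that this should lower the barrier it would otherwise assign. The forecaster reasoned that the empty orbital of the aldehyde would sit largely on C1. C4-C1 should then be the shorter of the two new bonds at the transition state, and C7-O5 should stay long. The forecaster pictured a transition state roughly midway along the path.

Each of these claims needs its own test. Does a single saddle point connect the two sides, or does the path stop somewhere on the way? The path has a single stage, and its saddle point has a single imaginary frequency of 602i cm-1. The reacting atoms form a ring of six atoms there, and the transition state is endo. How is the motion along that mode shared out? C4-C1 makes up 67% of the stretching of the two forming bonds in the imaginary mode, and C7-O5 makes up 33% of the stretching of the two forming bonds in the imaginary mode.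

How long are the new bonds at the saddle point? For the carbon-carbon bond the optimised structure has a C4-C1 distance of 2.01 Å at the transition state. The forecast of 2.05 Å for C4-C1 is 0.04 Å longer than the calculated value and counts as a hit. For the carbon-oxygen bond the same structure has a C7-O5 distance of 2.04 Å. The forecast of 2.35 Å for C7-O5 is 0.31 Å longer than the calculated value. And where do the two end up? The path closes on a C4-C1 distance of 1.53 Å at the product end of the path and a C7-O5 distance of 1.41 Å.

Lengths alone do not place a saddle point on the path, and a measure of bonding is needed: by bond order is meant the Wiberg bond order in the IAO basis, at B3LYP-D3(BJ)/def2-SVP. The computed structure has a C4-C1 bond order of 0.49 at the transition state and a C7-O5 bond order of 0.37. Among the bonds already present it has a C3-C2 bond order of 1.39 and a C4-C3 bond order of 1.38. The remaining two come to a C2-C7 bond order of 1.43 and a C1-O5 bond order of 1.43. C4-C1 has made 50% of its change in bond order, and C7-O5 has made 37% of its change in bond order. On average the two forming bonds stand at 43% of their change in bond order. As to the look of the saddle point, the blind forecast that the transition state would be central holds: this is a central transition state.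

What does it cost to get there? The terms of any energy have to be fixed at this point: unless something else is named, an energy here is an electronic energy with zero-point energy at ωB97M-V/def2-TZVP on geometries from B3LYP-D3(BJ)/def2-SVP in the gas phase and a barrier is counted from the separated molecules. Reshaping the diene takes 27.7 kcal/mol of electronic energy to distort partner A into its transition-state shape at B3LYP-D3(BJ)/def2-SVP in the gas phase. The other molecule needs 16.1 kcal/mol of electronic energy to distort partner B into its transition-state shape at B3LYP-D3(BJ)/def2-SVP in the gas phase. Against these stands an electronic interaction energy of -22.0 kcal/mol between the two distorted partners at the transition state at B3LYP-D3(BJ)/def2-SVP in the gas phase. On the orbital side, the gap from the HOMO of partner A to the LUMO of partner B at B3LYP-D3(BJ)/def2-SVP, 5.3 eV, is smaller than the gap from the HOMO of partner B to the LUMO of partner A at B3LYP-D3(BJ)/def2-SVP, 5.8 eV. Between the two ends of the step lies a -22.2 kcal/mol reaction energy at ωB97M-V/def2-TZVP//B3LYP-D3(BJ)/def2-SVP in the gas phase, in electronic energy with zero-point energy, between the separate, relaxed molecules of the two sides.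

One question remains: how high is the barrier itself, and how much does that answer depend on the functional? With the saddle point and the minima on both sides kept as optimised at B3LYP-D3(BJ)/def2-SVP, the barrier in electronic energy with zero-point energy above the separated molecules in the gas phase comes to 23.8 kcal/mol at B3LYP-D3(BJ)/def2-SVP, 28.2 kcal/mol at M06-2X/6-311+G(d,p), 24.2 kcal/mol at PBE0-D3(BJ)/def2-TZVP, 26.9 kcal/mol at ωB97X-D/def2-SVP and 29.6 kcal/mol at ωB97M-V/def2-TZVP. The blind forecast of 29.0 kcal/mol for the barrier in electronic energy with zero-point energy above the separated molecules at ωB97M-V/def2-TZVP//B3LYP-D3(BJ)/def2-SVP in the gas phase lies 0.6 kcal/mol under the calculated value and counts as a hit.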